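`[H]/N=C(/N)[N+:5](=[C:8]=C)[C-:2]=C`

One bond has to be made: C2-C8 forms. In the reactant `[H]/N=C(/N)[N+:5](=[C:8]=C)[C-:2]=C` the nitrogen N5 bears a formal positive charge and holds two carbon arms. C8 is doubly bonded to N5 and also to a terminal methylene carbon. C2 bears the formal negative charge and has a methylene double bond of its own. N5 also carries the amidine group, which is drawn the same on both sides of the step.

What does joining the two arms give? C2 and C8 are both attached to N5, so a three-membered ring closes. The product is `[H]/N=C(/N)[N:5]1[C:8](=C)[C:2]1=C`, drawn without formal charges, with both methylene groups still in place on the ring carbons.

At which level were the geometries found? The saddle point and the minima on both sides of it were optimised at B3LYP-D3(BJ)/def2-SVP in the gas phase. The other two levels are single points on these structures.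

How is the height of the step counted? Throughout, barriers are counted from the minimum at the reactant end of the path; unless something else is named they are given in electronic energy, in the gas phase, at B3LYP-D3(BJ)/def2-SVP.

How high is the barrier, and how far does its value depend on the level chosen? The shifts come ahead of the barriers themselves.

What does going to the second level do? For this saddle point, in electronic energy in the gas phase, the change from B3LYP-D3(BJ)/def2-SVP to M06-2X/def2-TZVP//B3LYP-D3(BJ)/def2-SVP lowers the barrier, counted from the minimum at the reactant end of the path, by 2.7 kcal/mol.

And going to the third level? Here, in electronic energy in the gas phase, the change from B3LYP-D3(BJ)/def2-SVP to ωB97M-V/def2-TZVP//B3LYP-D3(BJ)/def2-SVP moves the barrier, counted from the minimum at the reactant end of the path, by 0.4 kcal/mol, which counts as about the same.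

Which barriers stand behind these shifts? In the same order of levels, with the saddle point and the minima on both sides kept as optimised at B3LYP-D3(BJ)/def2-SVP, the barrier in electronic energy above the minimum at the reactant end of the path in the gas phase comes to 11.6 kcal/mol at B3LYP-D3(BJ)/def2-SVP, 8.9 kcal/mol at M06-2X/def2-TZVP and 11.2 kcal/mol at ωB97M-V/def2-TZVP.

What does the ring closure give back at each level? At the geometry's own level the calculation finds a reaction energy of -41.5 kcal/mol in electronic energy between the minima at the two ends of the path at B3LYP-D3(BJ)/def2-SVP in the gas phase. The second level yields a reaction energy of -49.4 kcal/mol in electronic energy between the minima at the two ends of the path at M06-2X/def2-TZVP//B3LYP-D3(BJ)/def2-SVP in the gas phase. For the third level the result is a reaction energy of -48.3 kcal/mol in electronic energy between the minima at the two ends of the path at ωB97M-V/def2-TZVP//B3LYP-D3(BJ)/def2-SVP in the gas phase.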